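`CCC(=O)[N-:9][N+:1](C)=[CH2:6].FC[C:2]#[CH:3]`

Student: Can you walk me through what happens to these two molecules, bond by bond?

Tutor: Gladly. The bonds to make are C6-C3 and N9-C2, as this drawing of the step shows: `CCC(=O)[N-:9][N+:1](C)=[CH2:6].FC[C:2]#[CH:3]>>CCC(=O)[N:9]1[N:1](C)[CH2:6][CH:3]=[C:2]1CF`. Read the left side slowly. N9 carries a negative formal charge and a propanoyl group. N1, next to it, carries a positive formal charge and a methyl group, and a double bond joins N1 to C6, a methylene end. In the second molecule C3 bears a hydrogen, C2 bears the fluoromethyl group, and C3-C2 is drawn as a triple bond. No atom leaves either molecule, and no bond is drawn as broken outright: C6-N1 is double on the left and single on the right, while C3-C2 is triple on the left and double on the right. Both formal charges are gone on the right. C6 goes to C3 and N9 goes to C2, so the fluoromethyl group ends up on the ring carbon next to N9. The product as drawn holds a five-membered ring.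

As drawn, from left to right, this step is a 1,3-dipolar cycloaddition of an azomethine imine to an alkyne.

Three things stay open from the drawing: where the transition state lies on the way, how high it stands, and whether the two new bonds form together or one after the other. A word on the numbers comes next. Unless the sentence names something else, read every energy as electronic energy at B3LYP-D3(BJ)/def2-SVP in the gas phase and every barrier as measured from the complex of the two partners. Also, by bond order is meant the Wiberg bond order in the IAO basis.

Now keep your eye on the pairs C6, C3 and N9, C2. Once 25% of the stretch of the path in which the bonds change lies behind, the electronic energy at B3LYP-D3(BJ)/def2-SVP in the gas phase has come to 8.0 kcal/mol above the complex of the two partners; C6-C3 measures 2.25 Å (bond order 0.25), N9-C2 measures 2.47 Å (0.16).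

Where does the transition state lie? The transition state lies at 30% of the stretch of the path in which the bonds change.

How far have the bond changes come at that saddle point? Judged by how far the bond changes have come at the transition state, 26% on average (under 40% early, over 60% late), the transition state is early; the per cent of the stretch says where it lies on the way, which is another measure.

And how high does it stand? The calculation gives the step an 8.4 kcal/mol barrier above the complex of the two partners, in electronic energy at B3LYP-D3(BJ)/def2-SVP in the gas phase. Beside that number stands a 12.4 kcal/mol barrier above the complex of the two partners, in electronic energy at ωB97M-V/def2-TZVP//B3LYP-D3(BJ)/def2-SVP in the gas phase. The path runs in one stage.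

Stay with C6-C3 and N9-C2 and go on along the path. Once 99% of the stretch of the path in which the bonds change lies behind, the electronic energy at B3LYP-D3(BJ)/def2-SVP in the gas phase has come to 42.9 kcal/mol below the complex of the two partners; C6-C3 measures 1.53 Å (bond order 1.00), N9-C2 measures 1.55 Å (0.97). At 99% of that stretch the path is not yet at its end: the energy there lies 15.3 kcal/mol above the minimum at the product end of the path. The step as a whole has a -58.2 kcal/mol reaction energy between the minima at the two ends of the path, in electronic energy at B3LYP-D3(BJ)/def2-SVP in the gas phase.

Do the two new bonds, C6-C3 and N9-C2, change together or one after the other? Along the path N9-C2 lags behind C6-C3. C6-C3 has made half of its change by 39% of the stretch of the path in which the bonds change, and N9-C2 has made half of its change by 61% of that stretch.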